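`CS[C:9]1=[C:3](C)[C@@H:10]2[O:2][C:5](=O)[C@@:6]1(F)[CH:7]=[CH:11]2`

How does the group on C9 change the way this bridged lactone gives up carbon dioxide?

Start with the drawing of the methylthio member: `CS[C:9]1=[C:3](C)[C@@H:10]2[O:2][C:5](=O)[C@@:6]1(F)[CH:7]=[CH:11]2>>O=[C:5]=[O:2].CS[c:9]1[c:6](F)[cH:7][cH:11][cH:10][c:3]1C`. The methoxy member, `CO[C:9]1=[C:3](C)[C@H:10]2[CH:11]=[CH:7][C@:6]1(F)[C:5](=O)[O:2]2`, differs from it in the group on C9 alone. The lactone bridge runs from C6 through C5 and O2 to C10, and C6-C5 and C10-O2 are the two bonds that break. C6 carries the fluorine and C3 carries a methyl group. C9 is joined to C6 and double-bonded to C3, and C3 is joined to C10. The varied group therefore sits on an atom that holds neither breaking bond, right next to C6, one end of C6-C5.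

From these structures, what might one look for? The forecaster pictured a positive charge developing on C10 and spreading into the C9-C3 double bond. It reasoned that a group on C9 would help by donating into that charge. The forecaster reasoned that the methoxy group would be the stronger donor, but that the same donation would also stabilize the reactant. The forecaster argued that the methylthio group would donate less and that its polarizable sulfur would stabilize the separating charges in the gas phase. The forecaster concluded that the methylthio member would have the lower barrier and that the gap would be small.

Energies are given in electronic energy at ωB97M-V/def2-TZVP//B3LYP-D3(BJ)/def2-SVP in the gas phase, unless something else is named, and a barrier is counted from the minimum at the reactant end of the path. The blind forecast that the methylthio member would have the lower barrier does not hold: the barrier in electronic energy above the minimum at the reactant end of the path at ωB97M-V/def2-TZVP//B3LYP-D3(BJ)/def2-SVP in the gas phase for the methoxy member, 17.1 kcal/mol, is lower than that for the methylthio member, 19.2 kcal/mol. The size of the gap: the blind forecast of 1.5 kcal/mol for the gap by which the methylthio member would lie below the other, both barriers taken in electronic energy above the minimum at the reactant end of the path at ωB97M-V/def2-TZVP//B3LYP-D3(BJ)/def2-SVP in the gas phase, came out 3.6 kcal/mol too large. Set side by side, the barrier in electronic energy above the minimum at the reactant end of the path at ωB97M-V/def2-TZVP//B3LYP-D3(BJ)/def2-SVP in the gas phase of the methylthio member lies 2.1 kcal/mol above that of the methoxy member.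

Now look at the two transition states. The bond orders are of Wiberg's kind, in the IAO basis, at B3LYP-D3(BJ)/def2-SVP. The group stands on C9, and C9 is joined to C6. The next bond to ask about is C6-C5. At the saddle point, C6-C5 at the transition state of the methylthio member, 1.75 Å, is longer than that bond at the transition state of the methoxy member, 1.70 Å. In bond order, the share of its change in bond order that C6-C5 has made at the transition state of the methoxy member, 21%, is smaller than that at the transition state of the methylthio member, 27%.

The other breaking bond is C10-O2, and the two members are about the same in the C10-O2 distance and the share of its change in bond order that C10-O2 has made, all at the transition state. Within each member, C10-O2 is further along than C6-C5 at the transition state of the methoxy member, and at the transition state of the methylthio member, C10-O2 is further along than C6-C5. Along the path, the transition state is early in both members.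

Where does the step end? The reaction energy in electronic energy between the minima at the two ends of the path at ωB97M-V/def2-TZVP//B3LYP-D3(BJ)/def2-SVP in the gas phase for the methoxy member, -49.5 kcal/mol, is lower than that for the methylthio member, -47.6 kcal/mol.

The same pair can also be read at a second level. The calculation has a barrier of 11.6 kcal/mol in electronic energy above the minimum at the reactant end of the path at B3LYP-D3(BJ)/def2-SVP in the gas phase for the methoxy member. Beside it stands a barrier of 14.0 kcal/mol in electronic energy above the minimum at the reactant end of the path at B3LYP-D3(BJ)/def2-SVP in the gas phase for the methylthio member.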